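`[H]/[O+:7]=[C-:1]/[C:8](=C)/[C:3](N)=N/C`

C3-C1 has to be made and C3-C8 has to be broken in `[H]/[O+:7]=[C-:1]/[C:8](=C)/[C:3](N)=N/C>>C=[C:8]=[C:1]([OH:7])/[C:3](N)=N/C`. The bonds that change in this step: a carbon-carbon bond forms, a carbon-carbon bond breaks, a carbon-carbon single bond becomes a double bond and a carbon-oxygen double bond becomes a single bond; the members of its class, steps that start from one molecule, drawn from a public data set and recomputed here, share this pattern. Of a structure only the changing bonds, and which of them have an atom in common, decide on membership; 10 non-hydrogen atoms is the largest member's size.

The reactant is a single open-chain molecule that carries two formal charges, plus on O7 and minus on C1, with a double bond between these two atoms. O7 bears the one hydrogen drawn on it, and C1 bears nothing beyond O7 and C8. C8 is the branching carbon of the chain: it holds C1, C3 and, through a double bond, a terminal methylene group. C3 carries an amino group and a double bond to a nitrogen, and that nitrogen bears a methyl group. In the same step C1-C8 rises to a double bond and C1-O7 drops to a single bond. At the saddle point C1, C3 and C8 form a ring of three atoms, and O7 lies outside it. The product has no formal charges: new in it is an unbroken run of two double bonds from the methylene carbon through C8 to C1, and C1 now bears a hydroxyl group through O7 and the carbon C3.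

Barriers from the minimum at the reactant end of the path, in electronic energy, in the gas phase, on geometries optimised at B3LYP-D3(BJ)/def2-SVP. 29.1 kcal/mol at M06-2X/def2-TZVP, 31.6 kcal/mol at ωB97M-V/def2-TZVP: this step's barrier moves by +2.5 kcal/mol between the two. The 62 steps of its class computed alike show +1.8 kcal/mol in the median for that change, eight of ten between +1.2 kcal/mol and +3.1 kcal/mol: this step lies inside that span. What to allow for on a next step of this class computed alike: 1.3 kcal/mol around the barrier at M06-2X/def2-TZVP with the class's median added, as in eight of ten or more of these steps. Left as it stands, this step's 29.1 kcal/mol at M06-2X/def2-TZVP lies 2.5 kcal/mol from its barrier at ωB97M-V/def2-TZVP; the sum with the median, 30.9 kcal/mol, is 0.7 kcal/mol off, within the allowance. The 62 steps counted include this step.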